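Which bonds change in the step `CCC(=O)c1cccc[c:1]1[N+:3]#[C-:5]>>CCC(=O)c1cccc[c:1]1[C:5]#[N:3]`, how far and which way is its barrier corrected, and what margin belongs on a further reaction of its class? The reactant `[C-:5]#[N+:3][c:1]1ccccc1C(=O)CC` is built on a six-membered benzene ring with two substituents on neighbouring ring carbons. C1 bears the isocyanide group through its nitrogen, N3, and the ring carbon next to C1 bears a ketone carbonyl whose other substituent is an ethyl group. The step drawn here, read from left to right, is a rearrangement of an isocyanide to a nitrile.

As drawn, N3 carries a formal positive charge and has two neighbours, C1 and C5. The terminal atom C5 carries a formal negative charge and has N3 as its sole neighbour, joined to it by a triple bond. C1 has three neighbours: its two ring carbons and N3. The four remaining ring carbons each carry one hydrogen.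

Two bonds change, and both involve C1. C1-N3 breaks and C1-C5 forms, in the same step, so the ring carbon exchanges one atom of the group for the other. One molecule stands on each side of the arrow, and the two sides are isomers. The triple bond between the two atoms of the group is drawn on both sides. The ketone carbonyl, the ethyl group and the ring bonds stay as drawn. In the product `CCC(=O)c1cccc[c:1]1[C:5]#[N:3]`, the new bond is C1-C5: C1 now bears a cyano group through its carbon, C5 has C1 and N3 as neighbours, and N3 is the terminal atom. Both atoms of the cyano group are neutral as drawn.

Both barriers count from the reactant at its lowest located minimum, at B3LYP-D3(BJ)/def2-SVP in the gas phase, with geometries and harmonic frequencies of that level; in this class one molecule passes through the saddle point. The energy that vibrations keep at absolute zero, the zero-point energy, differs between starting point and saddle point: that difference is added. The barrier goes from 41.9 kcal/mol in electronic energy to 40.3 kcal/mol with zero-point energy: by -1.6 kcal/mol. Four in five of 192 counted reactions of the class show a correction from -1.8 kcal/mol to -1.6 kcal/mol, median -1.6 kcal/mol. Among these reactions a correction of -1.6 kcal/mol brought the electronic barrier to the one with zero-point energy, within a margin of 0.2 kcal/mol, in at least four cases in five. 41.9 kcal/mol less 1.6 kcal/mol leaves 40.3 kcal/mol; computed: 40.3 kcal/mol; the gap, 0.0 kcal/mol, lies inside the margin.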